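I start with what the forecaster could see. It had the drawn reactant `[CH3:3][N:8](N)[CH:7]1[CH2:4][O:6]1`, the two drawn products `C/C=N/N` and `C=O`, and the bonds that change. It had no length, no bond order and no energy from any calculation. I want to keep that line clear.

I read the structures myself. C7 sits in a three-membered ring with O6 and C4. C7 also carries N8. N8 carries the methyl carbon C3 and an amino group. In the step, C7-O6 breaks and C7-C4 breaks. That frees O6 and C4 as the small carbonyl fragment. C3-N8 breaks and C7-C3 forms. The methyl group moves from nitrogen to carbon. All of this is drawn as one step.

Now the forecast. The forecaster reasoned that losing both ring partners would leave C7 as a carbene-like carbon. It thought that this opening alone should cost a great deal of energy. The lone pair on N8 was expected to make up for only part of that cost. The forecaster judged the methyl group a poor migrating group, since it thought methyl has nothing to bridge with. It reasoned that the stable products would do little for the height of the hill. The barrier was therefore expected to be very high.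

On geometry, the forecaster pictured the ring fragmentation as the main event. It argued that the carbonyl fragment should be almost expelled before C7 could accept the methyl group. The C7-O6 distance was therefore expected to be strongly stretched. The forecaster thought that the methyl group would begin to bridge late, so C3-N8 should be only moderately lengthened. With the ring bonds thought to be largely gone, the transition state was expected to be late.

Now I go to the calculation, bond by bond. I take the ring bond to oxygen at its start, where the optimised structure has C7-O6 measuring 1.41 Å at the reactant end of the path. At the saddle point I find C7-O6 measuring 1.97 Å at the transition state. For this distance, the forecast of 2.25 Å for C7-O6 came out 0.28 Å too long.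

Then the bond that lets the methyl group go. It begins with C3-N8 measuring 1.45 Å at the reactant end of the path. The saddle point has C3-N8 measuring 1.95 Å at the transition state. The forecast of 1.90 Å for C3-N8 came out 0.05 Å too short, which counts as a hit.

The other two bonds complete the geometry. The new bond shows C7-C3 measuring 1.90 Å, and the second ring bond shows C7-C4 measuring 1.51 Å.

How far has each bond come? I fix the terms once: the charges are IAO charges and the bond orders are of Wiberg's kind, in the IAO basis, at B3LYP-D3(BJ)/def2-SVP. For the ring bond to oxygen, C7-O6 has covered 61% of the way to its product bond order at the transition state. For the methyl group's old bond, C3-N8 has covered 57% of the way to its product bond order. For its new bond, C7-C3 has covered 41% of the way to its product bond order. For the carbon-carbon ring bond, C7-C4 has covered 5% of the way to its product bond order. So the guess that the carbonyl fragment would be almost expelled before C7 could accept the methyl group does not hold. Over the whole set, the four forming and breaking bonds have made 41% of their change in bond order on average. On where the saddle point lies, the blind forecast that the transition state would be late does not hold: this is a central transition state.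

What moves at the top? The saddle point has a single imaginary frequency of 745i cm-1. In that motion, of the stretching of the four forming and breaking bonds in the imaginary mode, C7-C3 makes up 45%, and of the stretching of the four forming and breaking bonds in the imaginary mode, C7-O6 makes up 39%.

The energy remains. The convention comes before the number: barriers are counted from the minimum at the reactant end of the path; unless something else is named they are given in electronic energy, in the gas phase, at ωB97M-V/def2-TZVP//B3LYP-D3(BJ)/def2-SVP. The climb comes out as a barrier of 75.7 kcal/mol in electronic energy above the minimum at the reactant end of the path at ωB97M-V/def2-TZVP//B3LYP-D3(BJ)/def2-SVP in the gas phase. Set against that number, the blind forecast of 57.0 kcal/mol for the barrier in electronic energy above the minimum at the reactant end of the path at ωB97M-V/def2-TZVP//B3LYP-D3(BJ)/def2-SVP in the gas phase came out 18.7 kcal/mol too low.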